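In the step `CC(=O)[C@@H:7]1[C:4](=O)[O:3][C:8]1=C(C)C>>CC(=O)[CH:7]=[C:8]=C(C)C.O=[C:4]=[O:3]`, an acetyl group and a hydrogen sit on C7, and C8 carries an exocyclic double bond to an unlabelled carbon bearing two methyl groups. As drawn, from left to right, this step is a loss of carbon dioxide from a 4-alkylidene beta-lactone to an allene. The reactant `CC(=O)[C@@H:7]1[C:4](=O)[O:3][C:8]1=C(C)C` is a single molecule whose four-membered ring runs through C7, C4, O3 and C8. C4 is the lactone carbonyl carbon: it holds a doubly bonded oxygen outside the ring and a single bond to the ring oxygen O3, and O3 in turn is singly bonded to C8, an alkene carbon. C7, the ring carbon between C4 and C8, is drawn with a defined configuration, and it is the one stereocentre of the reactant. The product side holds two molecules. One is the allene `CC(=O)[CH:7]=[C:8]=C(C)C`, in which C7, C8 and the carbon bearing the two methyl groups form a chain with two adjacent double bonds. The other is carbon dioxide `O=[C:4]=[O:3]`, which contains C4 and O3. Two bonds break: C7-C4 and O3-C8. Neither product holds a bond between two atoms that are unbonded in the reactant. C7-C8, a single bond in the ring, rises to a double bond. C4-O3, also a single bond in the ring, rises to a double bond in carbon dioxide. The geometries come from B3LYP-D3(BJ)/def2-SVP and stay the same at both levels; the comparison is of electronic energies in the gas phase; by reaction energy is meant the difference between the separate, relaxed molecules of the two sides. The reaction energy of this step is -4.6 kcal/mol at M06-2X/def2-TZVP, -2.7 kcal/mol at ωB97M-V/def2-TZVP: the reaction energy shifts by +1.9 kcal/mol. For this class (60 counted steps), shifts run from +1.3 kcal/mol to +2.1 kcal/mol in eight cases of ten, with a median of +1.5 kcal/mol; among those counted, this step lies inside that span. Given a further step of the class, its reaction energy at M06-2X/def2-TZVP plus 1.5 kcal/mol stands for the one at ωB97M-V/def2-TZVP; the margin is 0.6 kcal/mol (how far the span above reaches from its median); such a margin covers the move from one level to the other and says nothing of the error left at the second. For this step the rule yields -4.6 kcal/mol plus 1.5 kcal/mol, that is -3.1 kcal/mol; at ωB97M-V/def2-TZVP the calculation gives -2.7 kcal/mol, a gap of 0.4 kcal/mol, inside the margin.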